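`C/[N:1]=[CH:9]/[CH:4]=[CH:7]\[O:2][C:3](=O)c1ccccc1`

N1-C3 must form and O2-C3 must break, in the reaction as drawn: `C/[N:1]=[CH:9]/[CH:4]=[CH:7]\[O:2][C:3](=O)c1ccccc1>>C[N:1](/[CH:9]=[CH:4]\[CH:7]=[O:2])[C:3](=O)c1ccccc1`. As drawn, from left to right, this step is a 1,5-shift of an acyl group from oxygen to nitrogen. The reactant is an imine and an enol ester in one chain of five atoms from N1 to O2. N1 carries a methyl group and a double bond to C9, and C9 is joined through C4 to C7, which holds O2. O2 is the singly bonded oxygen of a benzoate; C3 is the carbonyl carbon of that benzoate, bonded to a phenyl group and to an unlabelled carbonyl oxygen. C9, C4 and C7 each bear one hydrogen, and C9 and O2 stand cis on the C4-C7 double bond. N1-C9 drops to a single bond, C9-C4 rises to a double bond, C4-C7 drops to a single bond, and C7-O2 rises to a double bond. The product is an amide whose nitrogen N1 holds the methyl group, the benzoyl group and C9. C7 is now an aldehyde carbon, and N1 and C7 stand cis on the C9-C4 double bond. Every structure stays as optimised in the gas phase; a solvent model changes the energy alone; every barrier is taken from the reactant at its lowest located minimum; all barriers rest on electronic energies from B3LYP-D3(BJ)/def2-SVP. For this step a barrier of 13.1 kcal/mol in the gas phase stands beside one of 11.8 kcal/mol in a conductor-like polarizable continuum model of toluene; that makes a shift of -1.3 kcal/mol. Looking at all 155 counted steps of this class, this change of medium moves the barrier by -0.9 kcal/mol in the median; -1.5 kcal/mol to -0.2 kcal/mol covers eight of ten steps; this step belongs to those counted and lies within that span. Where a further step of this class comes in, the class's rule gives that step's barrier in the conductor-like model of toluene as the one in the gas phase less 0.9 kcal/mol; the margin that goes with the estimate is 0.7 kcal/mol, the span's greatest distance from the median; the margin is on the shift alone, not on how true the continuum model is; at 0.7 kcal/mol the margin is over half of the median's 0.9 kcal/mol: the rule says which way the barrier shifts rather than how far. For the step at hand, 13.1 kcal/mol less 0.9 kcal/mol gives 12.2 kcal/mol; the barrier computed in the conductor-like model of toluene is 11.8 kcal/mol, a distance of 0.4 kcal/mol, inside the margin; without the 0.9 kcal/mol of the rule the gap is 1.3 kcal/mol.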